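Which bonds between named atoms have to be made and broken in `CS[C:8](=[S:5])[O:4][CH2:6][CH2:2]CC#N>>CS[C:8]([SH:5])=[O:4].N#CC[CH:2]=[CH2:6]`?

The step drawn here, read from left to right, is a Chugaev elimination.

H2 passes from C2 to S5, so H2-S5 is new and H2-C2 is gone. C6-O4 breaks as well, which cuts the one molecule on the left into two.

What is the molecule on the left? `CS[C:8](=[S:5])[O:4][CH2:6][CH2:2]CC#N` is a xanthate ester. Its C8 is a thiocarbonyl carbon, double-bonded to S5, single-bonded to O4 and carrying a methylthio group. O4 is bonded to the methylene carbon C6, and C6 to C2. Besides C6, C2 holds H2, one further hydrogen and a cyanomethyl group.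

What stands on the right? `CS[C:8](=[O:4])[SH:5]` is a small acid whose C8 is a carbonyl carbon with O4 as its oxygen, and whose S5 is a thiol sulfur bearing the former H2. `[CH2:6]=[CH:2]CC#N` is allyl cyanide, an alkene with C6 as its methylene end and C2 as the alkene carbon that bears the cyanomethyl group.

Which bonds between these atoms change their order? C2-C6 rises to a double bond, O4-C8 rises to a double bond, and C8-S5 drops to a single bond.

All energies are electronic energies in the gas phase; reaction energies are differences between the separate, relaxed molecules of the two sides; one set of geometries, optimised at B3LYP-D3(BJ)/def2-SVP, serves both levels. At B3LYP/def2-SVP this step's reaction energy is 10.5 kcal/mol; at B3LYP-D3(BJ)/def2-SVP it is 16.0 kcal/mol: the reaction energy shifts by +5.5 kcal/mol. In this class, with 148 steps counted, the shift has a median of +7.6 kcal/mol, eight of ten from +5.4 kcal/mol to +10.0 kcal/mol; this step, one of those counted, lies inside that span. As to a further step of the class, add 7.6 kcal/mol to the value at B3LYP/def2-SVP, and the result estimates that step's reaction energy at B3LYP-D3(BJ)/def2-SVP; 2.4 kcal/mol is the margin, that span's farthest reach from its median; it is the shift's spread that the margin measures: how near either level comes to the true value is another matter. For this step the rule yields 10.5 kcal/mol plus 7.6 kcal/mol, that is 18.1 kcal/mol; at B3LYP-D3(BJ)/def2-SVP the calculation gives 16.0 kcal/mol, a gap of 2.1 kcal/mol, inside the margin.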